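The bonds to watch in `COC(OC)[C@:3]1(C(F)(F)F)[CH2:4][C:7](=O)[O:8]1>>COC(OC)[C:3](C(F)(F)F)=[O:8].O=[C:7]=[CH2:4]` are C4-C3, O8-C7, C4-C7 and C3-O8. Which ones have to go? C4-C3 breaks and O8-C7 breaks, so the ring of the reactant loses two of its four sides. And the two sides that remain? C4-C7 rises to a double bond, and C3-O8 rises to a double bond.

Now read the ring itself with me. It has four atoms: C3, C4, C7 and O8. C3 carries the trifluoromethyl group and a carbon with two methoxy groups, and C7 carries a carbonyl oxygen. Where does each atom end up? O8 stays on C3 as a carbonyl oxygen, and C7 keeps its own oxygen and stays bonded to C4, the methylene end.

The step drawn here, read from left to right, is a [2+2] cycloreversion of a beta-lactone to a ketene and a carbonyl compound.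

The saddle point and the minima on both sides were optimised at B3LYP-D3(BJ)/def2-SVP, and every other level you meet today is a single point on those geometries. So you have two questions in front of you. How high is the barrier, and how far does its number differ from level to level?

The level is B3LYP-D3(BJ)/def2-SVP in the gas phase and the energies are given in electronic energy, unless something else is named; a barrier is counted from the reactant at its lowest located minimum. For this ring opening the calculation finds a barrier in electronic energy above the reactant at its lowest located minimum at B3LYP-D3(BJ)/def2-SVP in the gas phase that comes to 53.3 kcal/mol.

Which name comes next? Keep the functional and the basis set, and strike the dispersion term. There you read a barrier in electronic energy above the reactant at its lowest located minimum at B3LYP/def2-SVP//B3LYP-D3(BJ)/def2-SVP in the gas phase that comes to 53.7 kcal/mol. Now change functional and basis set at once, and you find a barrier in electronic energy above the reactant at its lowest located minimum at PBE0-D3(BJ)/def2-TZVP//B3LYP-D3(BJ)/def2-SVP in the gas phase that comes to 55.0 kcal/mol. Change both again, and the calculation has a barrier in electronic energy above the reactant at its lowest located minimum at ωB97X-D/6-311+G(d,p)//B3LYP-D3(BJ)/def2-SVP in the gas phase that comes to 54.7 kcal/mol.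

What about the two sides of the reaction, the ring against its two separate fragments? Take the four names in the same order, and you begin with a 40.0 kcal/mol reaction energy in electronic energy between the separate, relaxed molecules of the two sides at B3LYP-D3(BJ)/def2-SVP in the gas phase. Strike the dispersion term and you have a 34.3 kcal/mol reaction energy in electronic energy between the separate, relaxed molecules of the two sides at B3LYP/def2-SVP//B3LYP-D3(BJ)/def2-SVP in the gas phase. The remaining two names give a 41.7 kcal/mol reaction energy in electronic energy between the separate, relaxed molecules of the two sides at PBE0-D3(BJ)/def2-TZVP//B3LYP-D3(BJ)/def2-SVP in the gas phase and a 39.1 kcal/mol reaction energy in electronic energy between the separate, relaxed molecules of the two sides at ωB97X-D/6-311+G(d,p)//B3LYP-D3(BJ)/def2-SVP in the gas phase.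

Back to the barrier, then: how far does each name stand from the level of the geometry?

At B3LYP-D3(BJ)/def2-SVP, in electronic energy, the D3(BJ) dispersion term moves the barrier, counted from the reactant at its lowest located minimum, by 0.4 kcal/mol, which counts as about the same. Turn to the next name: in electronic energy in the gas phase, the change from B3LYP-D3(BJ)/def2-SVP to PBE0-D3(BJ)/def2-TZVP//B3LYP-D3(BJ)/def2-SVP raises the barrier, counted from the reactant at its lowest located minimum, by 1.7 kcal/mol. And for the remaining name, in electronic energy in the gas phase, the change from B3LYP-D3(BJ)/def2-SVP to ωB97X-D/6-311+G(d,p)//B3LYP-D3(BJ)/def2-SVP raises the barrier, counted from the reactant at its lowest located minimum, by 1.4 kcal/mol.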